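Bonds to break in `COC(OC)[C@@:5]1(C)[CH2:8][C:6](=O)[O:1]1>>COC(OC)[C:5](C)=[O:1].O=[C:6]=[CH2:8]`: C8-C5 and O1-C6. As drawn, from left to right, this step is a [2+2] cycloreversion of a beta-lactone to a ketene and a carbonyl compound.

The reactant `COC(OC)[C@@:5]1(C)[CH2:8][C:6](=O)[O:1]1` holds a four-membered ring of O1, C5, C8 and C6. O1 is bonded to C5 and to C6, and C6 also carries an exocyclic carbonyl oxygen with no label, which keeps its double bond to C6 as drawn. C6 bears no hydrogen: its three neighbours are O1, C8 and that oxygen. C8 is a methylene carbon between C5 and C6, with two hydrogens. C5 is the substituted ring carbon, bonded to O1, to C8, to a methyl group and to a carbon that holds two methoxy groups and one hydrogen. Those four groups differ, so C5 is a stereocentre as drawn.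

The two bonds that break stand opposite each other in the ring: C8-C5 and O1-C6 share no atom. Cutting both divides the ring into two fragments, one made of C8 and C6, the other of C5 and O1. The two ring bonds that survive are single bonds in the reactant. C5-O1 rises to a double bond, and C8-C6 rises to a double bond. No pair of atoms here acquires a bond that it lacked in the reactant. The methyl group, both methoxy groups and the hydrogens on C8 stand unchanged on the product side.

New in `COC(OC)[C:5](C)=[O:1]` is the ketone at C5, which now has three neighbours and is no stereocentre. New in `[CH2:8]=[C:6]=O` is a run of two cumulated double bonds, from C8 through C6 to the carbonyl oxygen, with the two hydrogens on C8 at one end.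

In this class one molecule passes through the saddle point; level, geometries and harmonic frequencies: B3LYP-D3(BJ)/def2-SVP; an ideal gas, 298.15 K, 1 atm; barriers count from the reactant at its lowest located minimum. A Gibbs free energy of activation adds to the electronic barrier the changes in zero-point energy, thermal enthalpy and, times minus the temperature, entropy. The barrier goes from 53.0 kcal/mol in electronic energy to 49.2 kcal/mol in free energy: by -3.8 kcal/mol. By itself the entropy term is -1.3 kcal/mol: on one molecule's way to the saddle point, translation and nearly all rotation stay as they were. Four in five of 166 counted reactions of the class show a correction from -4.2 kcal/mol to -2.7 kcal/mol, median -3.4 kcal/mol; here it lies inside that range. A margin of 0.8 kcal/mol around the electronic barrier less 3.4 kcal/mol took in at least four in five of these reactions: keep it for a further reaction. 53.0 kcal/mol less 3.4 kcal/mol leaves 49.6 kcal/mol; computed: 49.2 kcal/mol; the gap, 0.4 kcal/mol, lies inside the margin.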